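In the reactant of `c1cc(/[C:1](=[CH:6]\COC[CH:3]=[CH2:4])[CH:2]=[CH2:7])ccn1>>c1cc([C:1]2=[CH:2][CH2:7][CH2:4][C@@H:3]3COC[C@@H:6]32)ccn1`, C1 carries a pyridine ring, bound through the ring carbon opposite the nitrogen. C1 is doubly bonded to C6 and singly bonded to C2, and C2 is doubly bonded to C7, a terminal methylene carbon. C6 bears one hydrogen and a methylene group, the start of a chain that runs through an ether oxygen and another methylene group to C3. C3 bears one hydrogen and is doubly bonded to C4, also a terminal methylene carbon. The step drawn here, read from left to right, is an intramolecular Diels-Alder reaction. The four carbons C6, C1, C2 and C7 make up the diene, and C3 and C4 the dienophile, held in the same molecule by the three-atom chain of methylene, oxygen and methylene. The pyridine ring stands on an inner carbon of the diene and the chain on one of its end carbons; C2 and C7 bear nothing beyond hydrogen, and neither does C4. Two bonds form: C6-C3 forms between the chain-bearing end of the diene and the inner carbon of the dienophile, and C7-C4 forms between the two methylene ends. C1-C2 rises to a double bond. C6-C1 drops to a single bond, C2-C7 drops to a single bond and C3-C4 drops to a single bond. The product `[CH:2]1=[C:1](c2ccncc2)[C@H:6]2COC[C@H:3]2[CH2:4][CH2:7]1` holds a new six-membered carbon ring with the pyridine ring on its alkene carbon C1, and a new five-membered ring containing the oxygen, fused to the carbon ring at C3 and C6, each of which now bears one hydrogen. Electronic energies in the gas phase, barriers from the reactant at its lowest located minimum; both levels on geometries from B3LYP-D3(BJ)/def2-SVP. From B3LYP/def2-SVP to B3LYP-D3(BJ)/def2-SVP this step's barrier goes from 26.3 kcal/mol to 21.5 kcal/mol: by -4.8 kcal/mol. Of its class 329 steps are computed alike: for them that move has a median of -7.3 kcal/mol, and eight of ten lie between -9.0 kcal/mol and -4.6 kcal/mol: this step lies inside that span. What to allow for on a next step of this class computed alike: 2.7 kcal/mol around the barrier at B3LYP/def2-SVP with the class's median added, as in eight of ten or more of these steps. For this step too the sum came within the allowance: 19.0 kcal/mol, 2.5 kcal/mol from its barrier at B3LYP-D3(BJ)/def2-SVP.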